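At the reactant end of the path, before any bond has started to change, two separate molecules are present, and the reaction as drawn is `CCC[C:1]#[N+:6][S-:4].COC[CH:2]=[CH2:7]>>CCC[C:1]1=[N:6][S:4][CH2:7][C@@H:2]1COC`. The step drawn here, read from left to right, is a 1,3-dipolar cycloaddition of a nitrile sulfide to an alkene.

The nitrile sulfide `CCC[C:1]#[N+:6][S-:4]` brings three reacting atoms in a row: C1, N6 and S4. C1 is joined to N6 by a triple bond. N6 carries a formal positive charge, and S4, the terminal atom of the row, carries a formal negative charge. C1 bears no hydrogen; its one substituent is an unbranched propyl group, attached through a methylene carbon. The alkene `[CH2:7]=[CH:2]COC` brings two reacting atoms, C2 and C7, joined by a double bond. C7 is a methylene end with two hydrogens and no substituent. C2 bears one hydrogen and a methoxymethyl group, whose methylene carbon stands between C2 and the ether oxygen; that oxygen carries a methyl group and is itself no reacting atom.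

The labels say how the two molecules join. C1 pairs with C2, the substituted carbon of the alkene, and S4 pairs with C7, the methylene end. Thus C1-C2 forms and S4-C7 forms in the same step: two bonds form, and as drawn none breaks. C1-N6 drops to a double bond, and C2-C7 drops to a single bond. The nitrogen-sulfur bond is drawn single on both sides, and the formal charges on N6 and S4 are gone from the drawn product.

That product, `CCC[C:1]1=[N:6][S:4][CH2:7][C@@H:2]1COC`, has a five-membered ring made of C1, N6, S4, C7 and C2. The propyl group remains on C1 and the methoxymethyl group on C2, so the two substituents stand on neighbouring ring atoms. C7 is now a ring methylene between C2 and S4. C2 keeps its one hydrogen and is drawn as a stereocentre of one defined configuration.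

The two drawings fix the connectivity and the formal charges at the ends of the path. What they leave open is where between those ends the saddle point lies, as judged by how far C1-C2 and S4-C7 have come.

Counted from the complex of the two partners, the energies are electronic, at B3LYP-D3(BJ)/def2-SVP in the gas phase; how far a bond has come is measured by the share made of its change in Wiberg bond order from end to end of the path. 13.9 kcal/mol up to the saddle point, -34.4 kcal/mol from end to end of the path. The saddle point in numbers: C1-C2 2.26 Å (bond order 0.28) and S4-C7 2.68 Å (bond order 0.29). The 410 steps of its class, computed alike, have a median of 27% for how far the two forming bonds have come at the saddle point, and eight of ten lie between 22% and 32%; here it is 29% on the mean: this step lies inside that span. Up to a reaction energy of -33.6 kcal/mol, their median, these steps make up the more downhill half, with saddle points at a median of 26%; the other half at 29%: in this class the bonds have come less far at the saddle points of the more downhill steps; this step is of the more downhill half. Three classes computed alike, in the order of their median reaction energies, each with that median and with the median of how far the bonds have come at its saddle points: this step's class, 410 steps: -33.6 kcal/mol, 27%; a rearrangement of an isocyanide to a nitrile, 195 steps: -19.3 kcal/mol, 61%; a [1,5]-sigmatropic shift of a silyl group around a cyclopentadiene ring, 152 steps: +1.4 kcal/mol, 51%. A next step of this step's class has 5 points to allow for around the class's median: eight of ten or more of its steps keep within that; less far the more downhill that next step is. This step's reaction energy is better taken from ωB97M-V/def2-TZVP, which on the same geometries gives -43.0 kcal/mol. At ωB97M-V/def2-TZVP the median reaction energy for this step's class would be about -44 kcal/mol in place of -33.6 kcal/mol.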